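Start with the groups in `C/[CH:1]=[CH:2]/[CH2:5][SiH3:7]>>C[C@H:1]([CH:2]=[CH2:5])[SiH3:7]`: C1 carries a methyl group and one hydrogen, C2 carries one hydrogen, and C5 is a methylene carbon that holds the silyl group, whose silicon, Si7, bears three hydrogens. The step drawn here, read from left to right, is a 1,3-silyl shift of an allylsilane.

On the left stands one molecule, a chain of four carbons with the silyl group at one end: the methyl carbon, then C1, C2 and C5, with Si7 on C5. The double bond lies between C1 and C2 and is drawn trans, with the methyl group on C1 and C5 on C2 on opposite sides of it. C5 is saturated: besides C2 and Si7 it holds two hydrogens. No second molecule takes part, no atom carries a formal charge, and neither structure as drawn has a ring. Both sides hold the same atoms, so the two structures are isomers.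

The change runs over the three carbons C1, C2 and C5. Si7-C5 breaks and Si7-C1 forms, so the silyl group leaves one end of this three-carbon unit and ends up on the other. C5-C2 rises to a double bond, and C2-C1 drops to a single bond. C2 stands between the two ends and takes no bond to silicon. Every hydrogen stays on the atom that held it.

New in the product are the Si7-C1 bond and a terminal double bond, C5-C2. C1 now bears the methyl group, a hydrogen, the silyl group and C2, and it is drawn as a stereocentre of one defined configuration.

In this class one molecule passes through the saddle point; level, geometries and harmonic frequencies: B3LYP-D3(BJ)/def2-SVP, gas phase; both barriers count from the reactant at its lowest located minimum. Added here is the change in zero-point energy, the energy that a molecule's vibrations keep even at absolute zero. 51.0 kcal/mol in electronic energy, 49.9 kcal/mol with zero-point energy: a correction of -1.1 kcal/mol. In the 145 reactions counted for this class the median correction is -1.1 kcal/mol, four in five from -1.3 kcal/mol to -0.9 kcal/mol. Taking 1.1 kcal/mol off the electronic barrier of each of these reactions gave the one with zero-point energy to within 0.2 kcal/mol in at least four cases in five: the margin to keep. For this reaction the median correction gives 49.9 kcal/mol, the computed barrier 49.9 kcal/mol: a gap of 0.0 kcal/mol, inside the margin.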